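`C[S:7]Cc1ccoc1.C[CH:2](C)[Br:9]`

Trust only what the drawing shows, to begin with. S7 carries a methyl group and a methylene group, and that methylene links to a furan ring. The ring has five members, four carbons and one oxygen. C2 of the other partner carries two methyl groups, one hydrogen and Br9. As drawn: `C[S:7]Cc1ccoc1.C[CH:2](C)[Br:9]>>C[S@@+:7](Cc1ccoc1)[CH:2](C)C.[Br-:9]`. As drawn, from left to right, this step is a bimolecular alkylation of a sulfide by an alkyl halide to a sulfonium salt. Two bonds are at stake: S7-C2 forms and C2-Br9 breaks. In the drawn product S7 has three carbon neighbours and a formal positive charge, and Br9 is a bromide anion.

What would one expect from these structures alone? The forecaster reasoned that the sulfur would remain a reasonable nucleophile. It reasoned that the secondary carbon C2 would raise the barrier. The forecaster thought that bromide would be a good leaving group. It argued that the polar medium would lower the cost of the separating charges, but it reasoned that the step would still create charge from neutral partners. The forecaster concluded with a single figure for the barrier. The forecaster reasoned that bond making and bond breaking would be coupled, and it expected one stage through one transition state with no intermediate. The forecaster expected C2-Br9 to change before S7-C2. It expected the transition state to be central.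

Now to the calculation. Barriers are counted from the complex of the two partners; the geometries were optimised in that medium too; unless something else is named they are given in electronic energy, in a conductor-like polarizable continuum model of acetonitrile, at B3LYP-D3(BJ)/ma-def2-SVP (with p functions on hydrogen). The bond orders are of Wiberg's kind, in the IAO basis.

How long are S7-C2 and C2-Br9 on the way up? 24% into the stretch of the path in which the bonds change, the electronic energy at B3LYP-D3(BJ)/ma-def2-SVP (with p functions on hydrogen) in a conductor-like polarizable continuum model of acetonitrile stands at 13.1 kcal/mol above the complex of the two partners; S7-C2 is 2.96 Å long (bond order 0.08), C2-Br9 is 2.45 Å long (0.63). And where does the transition state lie? The transition state lies at 47% of the stretch of the path in which the bonds change. On its position, the blind forecast that the transition state would be central holds: judged by how far the bond changes have come, the transition state is central.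

How high is it? The calculation gives a barrier in electronic energy above the complex of the two partners at B3LYP-D3(BJ)/ma-def2-SVP (with p functions on hydrogen) in a conductor-like polarizable continuum model of acetonitrile that comes to 16.8 kcal/mol. And at a second level? The answer there is a barrier in electronic energy above the complex of the two partners at ωB97M-V/def2-TZVP//B3LYP-D3(BJ)/ma-def2-SVP (with p functions on hydrogen) in a conductor-like polarizable continuum model of acetonitrile that comes to 23.4 kcal/mol. On the height, the blind forecast of 24.0 kcal/mol for the barrier in electronic energy above the complex of the two partners at B3LYP-D3(BJ)/ma-def2-SVP (with p functions on hydrogen) in a conductor-like polarizable continuum model of acetonitrile lies 7.2 kcal/mol over the calculated value. As for the sequence of the two bonds, the blind forecast that C2-Br9 would change before S7-C2 along the path has the numbers leaning in its favour: they put C2-Br9 ahead, though not by enough on every measure for a firm call.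

What is left of C2-Br9 past the saddle point? 75% into the stretch of the path in which the bonds change, the electronic energy at B3LYP-D3(BJ)/ma-def2-SVP (with p functions on hydrogen) in a conductor-like polarizable continuum model of acetonitrile stands at 11.4 kcal/mol above the complex of the two partners; S7-C2 is 2.34 Å long (bond order 0.62), C2-Br9 is 3.01 Å long (0.08). At 75% of that stretch the path is not yet at its end: the energy there lies 19.0 kcal/mol above the minimum at the product end of the path. The whole step has a reaction energy in electronic energy between the minima at the two ends of the path at B3LYP-D3(BJ)/ma-def2-SVP (with p functions on hydrogen) in a conductor-like polarizable continuum model of acetonitrile that comes to -7.6 kcal/mol. The blind forecast that the path would run in one stage holds: the path runs in one stage.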